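`c1c[n:4][c:8]([CH:2]=[O:3])o1`

A: Start with the ring in which everything happens. It has four atoms: C2, H2, N4 and C8. In the reactant `c1c[n:4][c:8]([CH:2]=[O:3])o1` the formyl carbon C2 carries H2 and O3 and is attached to C8, the ring carbon that lies between N4 and the ring oxygen.

B: And the products?

A: Carbon monoxide, `[O+:3]#[C-:2]`, and `c1c[nH:4][c-:8][o+]1`, in which N4 bears the former H2 and C8 is drawn with a negative formal charge next to a positively charged ring oxygen. Written as one line: `c1c[n:4][c:8]([CH:2]=[O:3])o1>>[O+:3]#[C-:2].c1c[nH:4][c-:8][o+]1`.

B: Then let me list the changes. C2-H2 breaks. N4-H2 forms. C2-C8 breaks. That leaves C2 bonded to O3 alone.

A: Yes. Three bonds of the four-membered ring change, and the N4-C8 bond of the oxazole closes the circuit.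

B: My questions, then. How high is the barrier? Where on the path does the transition state lie? Does the hydrogen leave C2 and arrive at N4 in one motion, or in two?

A: Two conventions before any value. On the bonds, bond orders are Wiberg bond orders in the IAO basis. On the energies, energies are given in electronic energy at B3LYP-D3(BJ)/def2-SVP in the gas phase, unless something else is named, and a barrier is counted from the minimum at the reactant end of the path.

B: Fine. Take me to the reactant end of the path. I want the distance from H2 to N4 and the state of the two bonds at C2.

A: There the calculation gives the following for the four-membered ring: 1% into the stretch of the path in which the bonds change, the electronic energy at B3LYP-D3(BJ)/def2-SVP in the gas phase stands at 27.5 kcal/mol above the minimum at the reactant end of the path; N4-H2 is 2.06 Å long (bond order 0.01), C2-C8 is 1.65 Å long (0.91), C2-H2 is 1.11 Å long (0.87).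

B: Now the top. What does the calculation give for the climb?

A: It gives a barrier of 65.5 kcal/mol in electronic energy above the minimum at the reactant end of the path at B3LYP-D3(BJ)/def2-SVP in the gas phase. On the same geometries a second method gives a barrier of 64.7 kcal/mol in electronic energy above the minimum at the reactant end of the path at ωB97M-V/def2-TZVP//B3LYP-D3(BJ)/def2-SVP in the gas phase.

B: And where along the way is that summit?

A: According to the calculation, the transition state lies at 53% of the stretch of the path in which the bonds change.

B: At that place, how do the bond being lost at H2 and the bond being made at H2 compare?

A: By the bond orders, at the transition state, C2-H2 and N4-H2 are about equally far along.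

B: That is one place only. What about the whole course of the hydrogen transfer?

A: The calculation finds that along the path C2-H2 and N4-H2 change together.

B: Then the product end. I want to see where H2 sits, and how distant the departing carbon monoxide is from C8.

A: For the far side of the ring the calculation shows that 97% into the stretch of the path in which the bonds change, the electronic energy at B3LYP-D3(BJ)/def2-SVP in the gas phase stands at 40.2 kcal/mol above the minimum at the reactant end of the path; N4-H2 is 1.02 Å long (bond order 0.85), C2-C8 is 2.40 Å long (0.18), C2-H2 is 2.25 Å long (0.03).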